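The bonds at stake in `COC(=O)[C:8]1=[N:3][C@H:6](C)[CH2:7]1>>COC(=O)[C:8](/[N:3]=[CH:6]/C)=[CH2:7]` are C7-C6, C7-C8, N3-C6 and C8-N3. Read from the drawing, C7-C6 breaks, C7-C8 rises to a double bond, N3-C6 rises to a double bond, and C8-N3 drops to a single bond. The reactant holds a ring of four atoms with an ester group and a methyl group on it; the product is an open chain.

The step drawn here, read from left to right, is a four-electron ring opening of a 1-azetine.

What has to be known before anyone quotes a barrier for this? How high does the saddle point stand, and from what zero? Does that height stay put when the kind of energy changes? And where does the step end?

A height needs a reference. Here, barriers are counted from the reactant at its lowest located minimum; unless something else is named they are given in electronic energy, in the gas phase, at ωB97M-V/def2-TZVP//B3LYP-D3(BJ)/def2-SVP. On that footing the calculation finds a 33.6 kcal/mol barrier in electronic energy above the reactant at its lowest located minimum at ωB97M-V/def2-TZVP//B3LYP-D3(BJ)/def2-SVP in the gas phase.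

That number treats the nuclei as standing still, and a sceptic asks what their vibrations do to it. Going from electronic energy to electronic energy with zero-point energy at B3LYP-D3(BJ)/def2-SVP in the gas phase lowers the barrier, counted from the reactant at its lowest located minimum, by 2.1 kcal/mol. Carried over to the barrier as quoted, this kind of energy gives a 31.5 kcal/mol barrier in electronic energy with zero-point energy above the reactant at its lowest located minimum at ωB97M-V/def2-TZVP//B3LYP-D3(BJ)/def2-SVP in the gas phase.

The enthalpy of activation is the difference in enthalpy between the transition state and the reactant, which is the electronic energy difference corrected for zero-point and thermal energy at constant pressure. For this saddle point the computed value is a 31.6 kcal/mol barrier in enthalpy above the reactant at its lowest located minimum at ωB97M-V/def2-TZVP//B3LYP-D3(BJ)/def2-SVP in the gas phase.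

What remains to be checked is the free energy. With every mode treated as harmonic, the saddle point stands at a 31.3 kcal/mol barrier in free energy (harmonic, 1 atm) above the reactant at its lowest located minimum at ωB97M-V/def2-TZVP//B3LYP-D3(BJ)/def2-SVP in the gas phase. Does the treatment of the low modes touch that figure? Treated that way, the calculation has a 31.3 kcal/mol barrier in free energy (low modes after Grimme, 1 atm) above the reactant at its lowest located minimum at ωB97M-V/def2-TZVP//B3LYP-D3(BJ)/def2-SVP in the gas phase. Going from electronic energy to free energy (low modes after Grimme, 1 atm) at B3LYP-D3(BJ)/def2-SVP in the gas phase lowers the barrier, counted from the reactant at its lowest located minimum, by 2.3 kcal/mol.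

And the standard state, the last thing open to question? The harmonic treatment there comes to a 31.3 kcal/mol barrier in free energy (harmonic, 1 M) above the reactant at its lowest located minimum at ωB97M-V/def2-TZVP//B3LYP-D3(BJ)/def2-SVP in the gas phase. The treatment of the low modes comes to a 31.3 kcal/mol barrier in free energy (low modes after Grimme, 1 M) above the reactant at its lowest located minimum at ωB97M-V/def2-TZVP//B3LYP-D3(BJ)/def2-SVP in the gas phase.

Where does the step lead? The path ends with a reaction energy of -5.2 kcal/mol in electronic energy between the minima at the two ends of the path at ωB97M-V/def2-TZVP//B3LYP-D3(BJ)/def2-SVP in the gas phase. It also carries a reaction energy of -9.3 kcal/mol in electronic energy between the minima at the two ends of the path at B3LYP-D3(BJ)/def2-SVP in the gas phase.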